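What could the forecaster see? It had the drawn structures, the bonds that change and the question asked, and it had no number from the calculation. The reaction as drawn is `CC[C:4](=O)[O:2]/[CH:8]=[N:7]/c1cccc(C(F)(F)F)c1>>CC[C:4](=O)[N:7](c1cccc(C(F)(F)F)c1)[CH:8]=[O:2]`. As drawn, from left to right, this step is a Mumm rearrangement.

In the reactant, O2 is bonded to the carbonyl carbon C4 of the propanoyl group and also to C8, and C8 is doubly bonded to N7, which bears the aryl ring with its trifluoromethyl group. In the product, N7 is bonded to C4, to C8 and to the ring, and C8 is doubly bonded to O2. So N7-C4 forms, O2-C4 breaks, C8-N7 drops to a single bond and C8-O2 rises to a double bond.

What, then, has to be known about the attack of N7 on C4? The forecaster reasoned that an imine nitrogen was a poor nucleophile. It reasoned that the electron-withdrawing trifluoromethyl group would weaken N7 further. The forecaster expected the main cost to lie in the cyclic arrangement of O2, C4, N7 and C8, and in the partial loss of carbonyl conjugation at C4. It concluded that the barrier would be that of a concerted intramolecular acyl transfer with no assisting proton.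

And the geometry? The forecaster expected a fairly synchronous exchange. N7-C4 should still be long at the transition state, and O2-C4 should be stretched from its single-bond value. The forecaster reasoned that bond making and bond breaking would be comparably advanced, and it concluded that the transition state would sit centrally between reactant and product.

What can test all this? Energies come first, and their terms need fixing. Energies are given in enthalpy at ωB97M-V/def2-TZVP//B3LYP-D3(BJ)/def2-SVP in the gas phase and a barrier is counted from the reactant at its lowest located minimum, unless something else is named.

How high is the climb? The calculation gives a barrier of 23.4 kcal/mol at ωB97M-V/def2-TZVP//B3LYP-D3(BJ)/def2-SVP in the gas phase, in enthalpy, above the reactant at its lowest located minimum. The blind forecast of 28.0 kcal/mol for the barrier in enthalpy above the reactant at its lowest located minimum at ωB97M-V/def2-TZVP//B3LYP-D3(BJ)/def2-SVP in the gas phase was 4.6 kcal/mol too high. Where does the path end? Next comes a reaction energy of -10.9 kcal/mol at ωB97M-V/def2-TZVP//B3LYP-D3(BJ)/def2-SVP in the gas phase, in enthalpy, between the reactant and the product, each at its lowest located minimum.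

Is the saddle point a genuine one, and what moves in it? The optimised structure has a single imaginary frequency of 324i cm-1. Of the stretching of the two forming and breaking bonds in the imaginary mode, O2-C4 makes up 63%.

Now the distances, taking the breaking bond as the opening case. The path opens with an O2-C4 distance of 1.42 Å at the reactant end of the path. The saddle point then has an O2-C4 distance of 1.85 Å at the transition state. The forecast of 1.75 Å for O2-C4 was 0.10 Å too short, which counts as a hit.

What of the forming bond? The same structure shows an N7-C4 distance of 1.94 Å. The forecast of 1.90 Å for N7-C4 was 0.04 Å too short, which counts as a hit. The path closes with an N7-C4 distance of 1.43 Å at the product end of the path.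

A distance alone leaves open how much of each bond exists at the saddle point. By bond order is meant the Wiberg bond order in the IAO basis, by charge the IAO charge, at B3LYP-D3(BJ)/def2-SVP. The calculation assigns N7-C4 with a bond order of 0.39 at the transition state and O2-C4 with a bond order of 0.41. Around C8 there stand C8-O2 with a bond order of 1.40 and C8-N7 with a bond order of 1.50.

Does charge move on the two atoms that trade C4? The oxygen goes from -0.33 e on O2 at the reactant end of the path to -0.42 e on O2 at the transition state. The nitrogen goes from -0.33 e on N7 at the reactant end of the path to -0.29 e on N7 at the transition state.

How far along the way has each bond come? N7-C4 has covered 37% of the way to its product bond order. O2-C4 has covered 55% of the way to its product bond order. The two forming and breaking bonds have made 46% of their change in bond order on average. The structure also has a synchronicity of 0.81 at the transition state. The blind forecast that the transition state would be central holds: this is a central transition state.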